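`C/[N+:5]([CH2-:2])=[CH:7]/c1ccccc1.Cl[C:4]#[CH:6]`

The bonds to be made, C7-C4 and C2-C6, are read from the reaction `C/[N+:5]([CH2-:2])=[CH:7]/c1ccccc1.Cl[C:4]#[CH:6]>>C[N:5]1[CH2:2][CH:6]=[C:4](Cl)[C@H:7]1c1ccccc1`. As drawn, from left to right, this step is a 1,3-dipolar cycloaddition of an azomethine ylide to an alkyne. No bond breaks as drawn. The ylide `[CH2-:2]/[N+:5](C)=[CH:7]\c1ccccc1` carries a formal positive charge on N5 and a formal negative charge on its methylene end, C2. N5 also bears a methyl group and is double-bonded to C7, a carbon with one hydrogen and a phenyl group. The partner `[CH:6]#[C:4]Cl` is chloroethyne: C4 bears the chlorine, C6 bears a hydrogen, and a triple bond joins the two. The product `C[N:5]1[CH2:2][CH:6]=[C:4](Cl)[C@H:7]1c1ccccc1` is a neutral dihydropyrrole, with a five-membered ring that runs N5, C2, C6, C4, C7 and is closed by the two new bonds. C7-N5 drops to a single bond. C4-C6 is a double bond in the ring, where the alkyne has a triple bond. C2 is a methylene carbon between N5 and C6. C4 is a ring alkene carbon with the chlorine on it. C7 is a stereocentre, bonded to N5, C4, the phenyl group and a hydrogen, and one configuration is drawn. Reaction energies are differences between the separate, relaxed molecules of the two sides; the geometries come from B3LYP-D3(BJ)/def2-SVP and stay the same at both levels; the energies are electronic, in the gas phase. At B3LYP/def2-SVP this step's reaction energy is -81.7 kcal/mol; at B3LYP-D3(BJ)/def2-SVP it is -89.4 kcal/mol: a shift of -7.7 kcal/mol. For this class (482 counted steps), the median shift is -7.4 kcal/mol, with eight of ten between -9.2 kcal/mol and -6.0 kcal/mol; among those counted, this step lies inside that span. On a further step of the class, take 7.4 kcal/mol off its reaction energy at B3LYP/def2-SVP to estimate the one at B3LYP-D3(BJ)/def2-SVP; 1.8 kcal/mol is the margin, that span's farthest reach from its median; the margin tells how well the one level can stand in for the other in this class, not how accurate either is. For this step the rule yields -81.7 kcal/mol less 7.4 kcal/mol, that is -89.1 kcal/mol; the calculation at B3LYP-D3(BJ)/def2-SVP has -89.4 kcal/mol; the difference, 0.3 kcal/mol, is inside the margin.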